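`O=c1cc([O:1][C@H:2]2[C@H:3]([CH3:5])[CH2:6][CH2:7][CH2:4][CH2:8]2)cc(Cc2ccccc2)[nH]1`

A methyl group, C5, and an ether oxygen, O1, sit on neighbouring carbons, C3 and C2, of a saturated carbon ring. The oxygen leads out to a pyridone ring, attached at the carbon opposite the ring nitrogen, and that pyridone carries a benzyl group on the carbon beside the nitrogen. Here is the whole molecule: `O=c1cc([O:1][C@H:2]2[C@H:3]([CH3:5])[CH2:6][CH2:7][CH2:4][CH2:8]2)cc(Cc2ccccc2)[nH]1`. The moving part is the ring C3-C6-C7-C4-C8-C2. What happens here is a cyclohexane ring leaving its chair. C2 and C3 are both stereocentres, each with its configuration fixed in the drawing, and each holds a hydrogen beside its substituent. For design work, watch C5 and O1: both hang directly off the moving ring, and the oxygen is the sole link to the pyridone and its benzyl group. The remaining ring atoms, C6, C7, C4 and C8, are methylene groups carrying hydrogens alone, and all the substitution on the ring lies at the C2-C3 bond. The origin of both geometries and energies is OrbMol v2 (a neural network potential). The drawing leaves several things open. How do the methyl group and the oxygen stand on the ring at the start? Which shape does the ring reach when it leaves that start? How much does the total pucker change along the way? What does the step cost, and how far above the start does it end? In the chair, C5 on C3 is equatorial and O1 on C2 is equatorial. The two minima are a chair and a twist-boat. In the chair the total pucker of the ring is 0.57 Å, at the transition state 0.58 Å, in the twist-boat 0.78 Å. The potential stands in for ωB97M-V in def2-TZVPD. Next come the energies, read at those same geometries. The measure is gas-phase electronic energy, from the starting minimum, unless said otherwise. The ring pays a climb of 10.6 kcal/mol in electronic energy to the saddle point, and the thermal account of the same passage gives a barrier of 10.2 kcal/mol in free energy at 298 K, low modes treated after Grimme. The barrier comes from one initial conformer. Counted from the start, the final form is 5.0 kcal/mol higher in electronic energy. From the far end of the step, the ring faces a barrier of 5.6 kcal/mol in electronic energy for the way back. The free energy of the step at 298 K comes to 4.8 kcal/mol. This is the first leg of a ring inversion; the way on to the other chair was not computed.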